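Start with what hangs on the reacting atoms in `c1ccc(O[C:8]([CH:5]=[C:4]=[O:10])=[O:9])cc1.C1C[C:7](=[O:6])C1>>c1ccc(O[C:8]2=[CH:5][C:4](=[O:10])[O:6][C:7]3(CCC3)[O:9]2)cc1`. In the first partner, C4 is the middle carbon of a ketene: it carries O10 by one double bond and C5 by another. C5 holds a single hydrogen and links directly to C8, the carbonyl carbon of a phenyl ester, so C8 bears O9 as its carbonyl oxygen and also carries the phenoxy group. The second partner is cyclobutanone: C7 is its carbonyl carbon, O6 its carbonyl oxygen, and two methylene groups flank C7 in the four-membered ring.

Now trace the atoms along the chain. O9, C8, C5 and C4 make a stretch of four atoms, and the ketone offers two more, C7 and O6, to span its ends. Two bonds form, O9-C7 and C4-O6, and none breaks. The product has a six-membered ring made of C8, C5, C4, O6, C7 and O9. The double bonds shift to suit: C8-C5 rises to a double bond, O9-C8 drops to a single bond, C5-C4 drops to a single bond, and C7-O6 drops to a single bond. In the drawn product, C7 is a spiro carbon shared by the new ring and the cyclobutane ring, and it carries both O6 and O9. C8 keeps the phenoxy group, and C4 is a carbonyl carbon with O10 on it, now part of a ring ester. What remains is how high the saddle point of this step lies.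

Each number in a solvent rests on single points at the gas-phase geometries, in electronic energy at B3LYP-D3(BJ)/def2-SVP, and is set against the gas phase; the barrier is counted from the complex of the two partners; up to 0.5 kcal/mol counts as about the same. The calculation finds a barrier of 9.4 kcal/mol in the gas phase. In the conductor-like model acetonitrile leaves the barrier unchanged to the tenth of a kcal/mol and toluene leaves it unchanged to the tenth of a kcal/mol: both count as about the same as in the gas phase. In SMD acetonitrile lowers the barrier by 0.8 kcal/mol and toluene lowers it by 0.6 kcal/mol. Between the conductor-like model and SMD the barrier differs most for acetonitrile: by 0.8 kcal/mol, SMD's being the lower. Charges are IAO charges. The labelled atoms are C4, C5 and O10 of the ketene unit, C8 and O9 of the ester carbonyl, and C7 and O6 of the ketone carbonyl; at them O9-C7 and C4-O6 form, C8-C5 rises to a double bond, and O9-C8, C5-C4 and C7-O6 each drop to a single bond. At the transition state the labelled atoms bear about as much charge, signs aside, as at the reactant end of the path. Take 100 steps computed alike whose labelled atoms bear about as much charge, signs aside, at the transition state: acetonitrile in the conductor-like model lowers the barrier in 46 of them, leaves it about the same in 36 and raises it in 18; this step is among the 36 with about the same barrier; in SMD acetonitrile lowers this step's barrier.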